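In `CO[C:1](=[S:6])[O:2][c:5]1ccc(C(=O)C(F)(F)F)cc1>>CO[C:1]([S:6][c:5]1ccc(C(=O)C(F)(F)F)cc1)=[O:2]`, C5-S6 has to form and C5-O2 has to break. The ring carbon C5 moves from O2 to S6, while C1 stays bonded to both of these atoms: O2-C1 rises to a double bond and C1-S6 drops to a single bond. The methoxy group stays on C1, and the trifluoroacetyl group stays on the ring, para to C5.

The step drawn here, read from left to right, is a 1,3 shift of an aryl group from oxygen to sulfur in O-aryl thiono compounds.

How high is the saddle point between these two structures? And when somebody quotes that height, what exactly is being quoted: which kind of energy, which level, which medium? Does one saddle point carry one barrier or several? Each number needs its terms: the setting, unless another is named: electronic energy, ωB97M-V/def2-TZVP//B3LYP-D3(BJ)/def2-SVP, the gas phase, with a barrier measured from the reactant at its lowest located minimum. In those terms, the step has a barrier of 40.8 kcal/mol at ωB97M-V/def2-TZVP//B3LYP-D3(BJ)/def2-SVP in the gas phase, in electronic energy, above the reactant at its lowest located minimum.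

The bare electronic energy is only the starting point, so what happens to the barrier as other terms enter? Zero-point energy is the vibrational energy that a molecule retains even in its lowest state. With that term counted, the step has a barrier of 39.0 kcal/mol at ωB97M-V/def2-TZVP//B3LYP-D3(BJ)/def2-SVP in the gas phase, in electronic energy with zero-point energy, above the reactant at its lowest located minimum. Enthalpy is the next kind to ask about, and the step shows a barrier of 39.0 kcal/mol at ωB97M-V/def2-TZVP//B3LYP-D3(BJ)/def2-SVP in the gas phase, in enthalpy, above the reactant at its lowest located minimum. What about free energy? The calculation arrives at a barrier of 39.9 kcal/mol at ωB97M-V/def2-TZVP//B3LYP-D3(BJ)/def2-SVP in the gas phase, in free energy (harmonic, 1 atm), above the reactant at its lowest located minimum. Does the standard state touch that value? The step has a barrier of 39.9 kcal/mol at ωB97M-V/def2-TZVP//B3LYP-D3(BJ)/def2-SVP in the gas phase, in free energy (harmonic, 1 M), above the reactant at its lowest located minimum. And the treatment of the low modes? This saddle point stands at a barrier of 39.2 kcal/mol at ωB97M-V/def2-TZVP//B3LYP-D3(BJ)/def2-SVP in the gas phase, in free energy (low modes after Grimme, 1 atm), above the reactant at its lowest located minimum. One question remains in this series, the standard state once again, and the step shows a barrier of 39.2 kcal/mol at ωB97M-V/def2-TZVP//B3LYP-D3(BJ)/def2-SVP in the gas phase, in free energy (low modes after Grimme, 1 M), above the reactant at its lowest located minimum.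

Do the same geometries give the same barrier at other levels? One set of structures, the saddle point and the minima on both sides as optimised at B3LYP-D3(BJ)/def2-SVP, gives a barrier in electronic energy above the reactant at its lowest located minimum in the gas phase of 40.1 kcal/mol at B3LYP-D3(BJ)/def2-SVP, 37.5 kcal/mol at B3LYP-D3(BJ)/def2-TZVP, 42.4 kcal/mol at M06-2X/6-311+G(d,p), 44.3 kcal/mol at M06-2X/6-31G(d) and 40.8 kcal/mol at ωB97M-V/def2-TZVP. Each of these can also be held against the level of the geometry itself. Take the wider basis of the same functional: in electronic energy in the gas phase, the change from B3LYP-D3(BJ)/def2-SVP to B3LYP-D3(BJ)/def2-TZVP//B3LYP-D3(BJ)/def2-SVP lowers the barrier, counted from the reactant at its lowest located minimum, by 2.6 kcal/mol. Then comes the first of the other pair: in electronic energy in the gas phase, the change from B3LYP-D3(BJ)/def2-SVP to M06-2X/6-311+G(d,p)//B3LYP-D3(BJ)/def2-SVP raises the barrier, counted from the reactant at its lowest located minimum, by 2.3 kcal/mol. The last of this series is its partner: in electronic energy in the gas phase, the change from B3LYP-D3(BJ)/def2-SVP to M06-2X/6-31G(d)//B3LYP-D3(BJ)/def2-SVP raises the barrier, counted from the reactant at its lowest located minimum, by 4.2 kcal/mol.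

What remains to ask about is the medium. One continuum treatment comes first: at B3LYP-D3(BJ)/def2-SVP, in electronic energy, a conductor-like polarizable continuum model of acetonitrile in place of the gas phase lowers the barrier, counted from the reactant at its lowest located minimum, by 1.1 kcal/mol. For the second treatment of that solvent, at B3LYP-D3(BJ)/def2-SVP, in electronic energy, the SMD (solvation model based on density) continuum model of acetonitrile in place of the gas phase moves the barrier, counted from the reactant at its lowest located minimum, by 0.9 kcal/mol: the two values count as about the same. Now the other solvent: at B3LYP-D3(BJ)/def2-SVP, in electronic energy, a conductor-like polarizable continuum model of toluene in place of the gas phase moves the barrier, counted from the reactant at its lowest located minimum, by 0.6 kcal/mol: the two values count as about the same. Its second treatment remains: at B3LYP-D3(BJ)/def2-SVP, in electronic energy, the SMD (solvation model based on density) continuum model of toluene in place of the gas phase moves the barrier, counted from the reactant at its lowest located minimum, by 0.4 kcal/mol: the two values count as about the same.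

Where does the step lead?

The step has a -18.4 kcal/mol reaction energy at ωB97M-V/def2-TZVP//B3LYP-D3(BJ)/def2-SVP in the gas phase, in electronic energy, between the minima at the two ends of the path. The step shows a -16.7 kcal/mol reaction energy at B3LYP-D3(BJ)/def2-SVP in the gas phase, in electronic energy, between the minima at the two ends of the path.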